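`F[C:6]1=[CH:4][C@H:1]2O[C@@H:7]1[CH:2]=[CH:5]2>>F[C:6]#[CH:4].o1[cH:1][cH:5][cH:2][cH:7]1`

`COC[C:6]1=[CH:4][C@H:1]2O[C@@H:7]1[CH:2]=[CH:5]2>>COC[C:6]#[CH:4].o1[cH:1][cH:5][cH:2][cH:7]1`

The two reactions drawn here belong to one class: read from left to right, each is a retro-Diels-Alder loss of an alkyne from a 7-oxanorbornadiene to a furan.

The single change between the two structures is the group on C6: a fluorine atom in the fluoro member, and in the methoxymethyl member a methoxymethyl group, bound through its methylene carbon. The rest of the two reactants is the same. Each reactant is a bicycle built from six carbons and one oxygen. The bridgehead carbons C1 and C7 are linked in three ways: through the oxygen, through C5 and C2, which share one double bond, and through C4 and C6, which share the other. In both reactions C1-C4 breaks and C7-C6 breaks, and no bond forms between atoms that were unbonded in the reactant. C1-C5 rises to a double bond, C2-C7 rises to a double bond, C5-C2 drops to a single bond, and C6-C4 rises to a triple bond. The changed group therefore stands directly on a reacting atom, C6, which loses its bond to C7. The products are furan, whose ring holds the oxygen with C1, C5, C2 and C7, and an alkyne made of C6 and C4. That alkyne keeps the hydrogen on C4 and carries the fluorine in the fluoro member and the methoxymethyl group in the methoxymethyl member.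

The barriers are given in electronic energy, all of them at B3LYP-D3(BJ)/def2-SVP; at 1.0 kcal/mol or less a gap counts as too close to call; the two barriers have the same kind of zero: the reactant at its lowest located minimum; each structure is the one optimised in the gas phase, with the solvent model added by a single-point calculation. In the gas phase, the fluoro member has a barrier of 43.5 kcal/mol and the methoxymethyl member one of 36.3 kcal/mol: the methoxymethyl member has the lower barrier, by 7.2 kcal/mol. The fluoro member comes to a barrier of 43.7 kcal/mol in a conductor-like polarizable continuum model of acetonitrile, the methoxymethyl member to one of 36.0 kcal/mol, a gap of 7.7 kcal/mol with the methoxymethyl member as the lower. The fluoro member's barrier moves by +0.2 kcal/mol from the gas phase to the conductor-like model of acetonitrile, the methoxymethyl member's by -0.3 kcal/mol; taken as the methoxymethyl member's barrier less the fluoro member's, the gap is -7.2 kcal/mol in the gas phase and -7.7 kcal/mol in the conductor-like model of acetonitrile, a move of 0.5 kcal/mol. For the 202 pairs counted in this class, which 157 reactions make up, barriers move by 0.2 kcal/mol in the median, gaps by 0.3 kcal/mol, each taken without its sign; in eight of ten pairs the gap moves by 0.5 kcal/mol at most; of the 95 pairs whose gap is called in the gas phase, the order in the conductor-like model of acetonitrile is the same in 90, the reverse in none and too close to call in 5; the count takes in this pair too. With a further pair of the class in view, carry the gap over from the gas phase to the conductor-like model of acetonitrile unchanged and allow 0.5 kcal/mol, which covers eight cases of ten; a barrier's own median move, 0.2 kcal/mol, does not exceed a gap's 0.3 kcal/mol; what is counted is what the change of medium does to a pair's gap, not the error of the continuum model. For this pair the gap's move is 0.5 kcal/mol: within the 0.5 kcal/mol that covers eight cases of ten; the methoxymethyl member has the lower barrier in the gas phase and in the conductor-like model of acetonitrile alike: the order holds.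

How often such an estimate holds was counted on some computed cases of the class; for further cases it may hold less often.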